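In the reaction `COC(=O)N[C:9](COC/[CH:3]=[CH:1]/[CH:7]=[CH2:2])=[CH2:5]>>COC(=O)N[C@:9]12COC[C@@H:3]1[CH:1]=[CH:7][CH2:2][CH2:5]2`, C9 carries the nitrogen of a methyl carbamate group, and its double bond runs to C5, a methylene end. The third substituent on C9 is a methylene group, which leads through the ether oxygen and a further methylene group to C3. C3 opens a conjugated diene: C3 and C1 are joined by a double bond, C1 is joined by a single bond to C7, and C7 and C2 are joined by a double bond, with C2 a second methylene end. The chain therefore holds a diene and an alkene in one molecule, with three atoms linking C3 to C9. The nitrogen keeps its hydrogen and its carbonyl group, and no bond at either of them changes as drawn. Set side by side, the two drawings show a cycloaddition of four diene carbons and two alkene carbons: C3-C9 forms and C2-C5 forms in the same step. The atoms C9, C3, C1, C7, C2 and C5 make up a six-membered ring in the product, with its one double bond between C1 and C7. The linking chain, with C3 and C9, makes up a five-membered ring that contains the oxygen, and the two rings share the bond C3-C9. C9 carries no hydrogen in the product: its four neighbours are the nitrogen, C3, C5 and a methylene carbon of the linking chain. C3 keeps one hydrogen, and both atoms are drawn as stereocentres. The shape of the transition state is trans. How high is the barrier to this ring closure?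

Each number in a solvent rests on single points at the gas-phase geometries, in electronic energy at B3LYP-D3(BJ)/def2-SVP, and is set against the gas phase; the barrier is counted from the minimum at the reactant end of the path; up to 0.5 kcal/mol counts as about the same. The calculation finds a barrier of 20.4 kcal/mol in the gas phase. In acetonitrile the conductor-like model leaves the barrier unchanged to the tenth of a kcal/mol and SMD lowers it by 0.2 kcal/mol: both count as about the same as in the gas phase. In toluene the conductor-like model leaves the barrier unchanged to the tenth of a kcal/mol and SMD lowers it by 0.4 kcal/mol: both count as about the same as in the gas phase. Acetonitrile and toluene leave the barrier about where the other does, 0.0 kcal/mol apart, both in the conductor-like model. The charges are IAO charges. The labelled atoms are, as drawn, the diene carbons C3, C1, C7 and C2 and the alkene carbons C9 and C5; at them C2-C5 and C3-C9 form, C7-C1 rises to a double bond, and C2-C7, C1-C3 and C5-C9 each drop to a single bond. The labelled atoms bear about as much charge, whatever its sign, at the transition state as at the reactant end of the path. In every 100 steps computed alike whose labelled atoms bear about as much charge, signs aside, at the transition state, acetonitrile in the conductor-like model lowers the barrier in 51, raises it in 16 and leaves it about the same in 33: this step belongs to the 33 with about the same barrier; in SMD acetonitrile leaves this step's barrier about the same.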